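Step for today: `CCC[N+:3]([BH-:7](C)C)=[CH2:8]>>CCC[N:3]([B:7](C)C)[CH3:8]`. N3 carries the propyl group, a double bond to the methylene carbon C8 and a single bond to B7. B7 carries two methyl groups and H7. As drawn, N3 has the formal plus charge and B7 the formal minus charge. The step drawn here, read from left to right, is a hydride shift from boron to carbon in the Lewis adduct of a borane and an imine. The step starts from the Lewis adduct of the borane and the imine, and the B-N bond stays; the saddle point and the path are computed here for that adduct alone, in the gas phase.

Reading the two sides against each other: H7-C8 forms, B7-H7 breaks, and C8-N3 drops to a single bond. On the right, C8 has become a methyl group on N3, and B7 keeps its two methyl groups and its bond to N3.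

Open points. How far apart are C8 and H7 at the transition state? How much of each bond change has happened there? Where does it lie between the two ends? Where does charge move on the way? How high is the climb, and where does the step end?

Geometry: the reactant has a B7-H7 distance of 1.23 Å at the reactant end of the path, and the optimised saddle structure has lengths of 1.93 Å for H7-C8 and 1.27 Å for B7-H7 at the transition state. For comparison, the new bond ends with an H7-C8 distance of 1.09 Å at the product end of the path.

The bond orders are of Wiberg's kind, in the IAO basis and the charges are IAO charges, at B3LYP-D3(BJ)/def2-SVP. The calculation has an H7-C8 bond order of 0.11 at the transition state and a B7-H7 bond order of 0.76. Around N3, the same structure has a C8-N3 bond order of 1.54 and a B7-N3 bond order of 0.58. As for progress, H7-C8 has made 11% of its change in bond order, and B7-H7 has made 19% of its change in bond order. The two forming and breaking bonds have made 15% of their change in bond order on average, and the calculation gives a synchronicity of 0.73 at the transition state. The transition state is early, and the path runs in one stage.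

Now the charges on the atoms that trade the hydrogen. The calculation has B7 with a charge of -0.02 e at the reactant end of the path and B7 with a charge of 0.07 e at the transition state. On the receiving side it has C8 with a charge of -0.08 e at the reactant end of the path and C8 with a charge of 0.00 e at the transition state. The migrating atom itself appears as H7 with a charge of -0.06 e at the reactant end of the path and H7 with a charge of -0.01 e at the transition state.

Now the energy. The setting, unless another is named: electronic energy, ωB97X-D/def2-TZVP//B3LYP-D3(BJ)/def2-SVP, the gas phase, with a barrier measured from the reactant at its lowest located minimum. The climb comes out as a 28.4 kcal/mol barrier above the reactant at its lowest located minimum, in electronic energy at ωB97X-D/def2-TZVP//B3LYP-D3(BJ)/def2-SVP in the gas phase. The step ends with a reaction energy that comes to -35.5 kcal/mol between the reactant and the product, each at its lowest located minimum, in electronic energy at ωB97X-D/def2-TZVP//B3LYP-D3(BJ)/def2-SVP in the gas phase.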